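The methyl member: `CC1(C)C[C@H:5]2[C:4](=O)[O:7][C@@H:1]1[CH:3]=[CH:9]2>>O=[C:4]=[O:7].CC1(C)C[CH:5]=[CH:9][CH:3]=[CH:1]1`

The nitro member: `C[C@@]1([N+](=O)[O-])C[C@@H:5]2[C:4](=O)[O:7][C@H:1]1[CH:3]=[CH:9]2>>O=[C:4]=[O:7].C[C@@]1([N+](=O)[O-])C[CH:5]=[CH:9][CH:3]=[CH:1]1`

The pair shown is made of two reactions of a single class: each time, from left to right as drawn, a retro-Diels-Alder loss of carbon dioxide from the bicyclic adduct of a 2-pyrone and an alkene.

Same in both members: the left-hand side is one bicyclic lactone with bridgeheads C1 and C5. Three bridges link those two atoms: C4 and O7 of the lactone, the alkene carbons C3 and C9, and a saturated bridge of two carbons. The right-hand side is two molecules. Carbon dioxide holds C4, O7 and the carbonyl oxygen of the lactone. The other molecule is a six-membered ring made of C5, C9, C3, C1 and the two carbons of the saturated bridge.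

Bond changes, told once for both members. C5-C4 breaks. C1-O7 breaks. C5-C9 rises to a double bond. C3-C1 rises to a double bond. O7-C4 rises to a double bond. C9-C3 drops to a single bond.

Now the one changed group. The bridge carbon bonded to C1 has no label, and it carries two methyl groups in the methyl member, but one methyl group and one nitro group in the nitro member. So the varied group stands on a carbon next to C1, on both sides of each reaction. One methylene lies between that carbon and C5, on both sides too.

Both reaction energies are defined alike: the difference between the separate, relaxed molecules of the two sides, with the left-hand side subtracted; the same structures, those optimised at B3LYP-D3(BJ)/def2-SVP, are used at both levels; two reaction energies within 1.0 kcal/mol of each other are too close to call; otherwise the more negative one is named as the lower; the reaction energies compared are electronic ones, for the gas phase.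

For the reaction energy at B3LYP/def2-SVP the calculation returns -9.0 kcal/mol for the methyl member and -11.9 kcal/mol for the nitro member; the difference comes to 2.9 kcal/mol, and the lower value belongs to the nitro member.

At B3LYP-D3(BJ)/def2-SVP the reaction energy of the methyl member is -3.0 kcal/mol and that of the nitro member -5.8 kcal/mol; the two differ by 2.8 kcal/mol, with the nitro member the lower.

The nitro member's reaction energy less the methyl member's equals the energy of an exchange on paper, in which the nitro member's reaction runs forwards and the methyl member's backwards.

From B3LYP/def2-SVP to B3LYP-D3(BJ)/def2-SVP, +6.0 kcal/mol is the shift of the methyl member's reaction energy and +6.1 kcal/mol that of the nitro member's; the difference between the two changes by 0.1 kcal/mol, from -2.9 kcal/mol to -2.8 kcal/mol.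

In this class, where 115 pairs of 117 reactions are counted, the median sizes are 6.0 kcal/mol for the shift of a reaction energy and 0.2 kcal/mol for the change of a difference; in eight pairs out of ten the change stays at 0.6 kcal/mol or less; a lower member can be named at B3LYP/def2-SVP in 59 pairs: at B3LYP-D3(BJ)/def2-SVP the same member is lower in 47, the other in none, and the call is too close in 12; this pair was itself counted for the class.

In the case of one more pair from this class, estimate the difference at B3LYP-D3(BJ)/def2-SVP by the one at B3LYP/def2-SVP; eight times out of ten the two lie within 0.6 kcal/mol; the ranking is kept in 47 of 59 ranked pairs; a difference changes by 0.2 kcal/mol in the median, a reaction energy on its own shifts by 6.0 kcal/mol: at least twice as much; agreement between the two settings is counted; the accuracy of either level is a separate matter.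

This pair's own difference changes by 0.1 kcal/mol between the two settings, within the rule's 0.6 kcal/mol; and the nitro member keeps the lower reaction energy from B3LYP/def2-SVP to B3LYP-D3(BJ)/def2-SVP.

How often such an estimate holds was counted on some computed cases of the class; for further cases it may hold less often.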